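The ring `C[C:9]1(C)[CH:4]=[CH:5][CH:8]=[C:2](c2ccc(C#N)cc2)[S:7]1` carries two methyl groups on C9, the carbon bonded to the ring sulfur S7, and a 4-cyanophenyl group on C2, the carbon on the other side of S7. The ring `CCO[C:2]1=[CH:8][CH:5]=[CH:4][C:9](C)(C)[S:7]1` has the same methyl groups on C9 and an ethoxy group on C2. Both rings have six atoms, five carbons and one sulfur.

The 4-cyanophenyl member opens as `C[C:9]1(C)[CH:4]=[CH:5][CH:8]=[C:2](c2ccc(C#N)cc2)[S:7]1>>C[C:9](C)=[CH:4]/[CH:5]=[CH:8]\[C:2](c1ccc(C#N)cc1)=[S:7]`, and the ethoxy member opens as `CCO[C:2]1=[CH:8][CH:5]=[CH:4][C:9](C)(C)[S:7]1>>CCO[C:2](/[CH:8]=[CH:5]\[CH:4]=[C:9](C)C)=[S:7]`. In each, S7-C9 breaks and S7-C2 rises to a double bond. C9-C4 and C5-C8 rise to double bonds, while C4-C5 and C8-C2 drop to single bonds. The one change thus sits on C2, next to S7 and on an end of the new carbon-sulfur double bond.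

What should this change do? The forecaster reasoned that the breaking bond would carry the same groups in both members. It expected the comparison to come down to how each group on C2 would treat the developing carbon-sulfur double bond. An oxygen lone pair on that carbon should donate into the new pi bond, and that help should grow along the path. The 4-cyanophenyl group would offer only conjugation through an electron-poor ring, and the forecaster judged that interaction the weaker one. The forecaster concluded that the ethoxy member would have the lower barrier, and it also guessed the size of the gap.

Barriers are counted from the reactant at its lowest located minimum; unless something else is named they are given in electronic energy, in the gas phase, at ωB97M-V/def2-TZVP//B3LYP-D3(BJ)/def2-SVP. On the direction of the change, the blind forecast that the ethoxy member would have the lower barrier holds: the barrier in electronic energy above the reactant at its lowest located minimum at ωB97M-V/def2-TZVP//B3LYP-D3(BJ)/def2-SVP in the gas phase for the 4-cyanophenyl member, 31.3 kcal/mol, is higher than that for the ethoxy member, 25.4 kcal/mol. The blind forecast of 3.0 kcal/mol for the gap by which the ethoxy member would lie below the other, both barriers taken in electronic energy above the reactant at its lowest located minimum at ωB97M-V/def2-TZVP//B3LYP-D3(BJ)/def2-SVP in the gas phase, came out 2.9 kcal/mol too small.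

From one member to the other, the barrier in electronic energy above the reactant at its lowest located minimum at ωB97M-V/def2-TZVP//B3LYP-D3(BJ)/def2-SVP in the gas phase of the 4-cyanophenyl member lies 5.9 kcal/mol above that of the ethoxy member. The barrier in electronic energy above the reactant at its lowest located minimum at B3LYP-D3(BJ)/def2-SVP in the gas phase for the 4-cyanophenyl member, 23.6 kcal/mol, is higher than that for the ethoxy member, 16.4 kcal/mol.

What do the two transition states look like? Bond orders are Wiberg bond orders in the IAO basis, at B3LYP-D3(BJ)/def2-SVP. The bond to take up is S7-C9, the one drawn as breaking, with the changed group one atom away from S7. The share of its change in bond order that S7-C9 has made at the transition state of the 4-cyanophenyl member, 73%, is larger than that at the transition state of the ethoxy member, 60%. How do the two saddle points stand on their paths? The transition state is late in both members.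

Where does each step end, once the open chain stands? The reaction energy in electronic energy between the separate, relaxed molecules of the two sides at ωB97M-V/def2-TZVP//B3LYP-D3(BJ)/def2-SVP in the gas phase for the ethoxy member, 5.5 kcal/mol, is lower than that for the 4-cyanophenyl member, 19.1 kcal/mol.

Does the share of its change that S7-C9 has made at the transition state go along with the barrier in this pair?

In this pair the lower barrier in electronic energy above the reactant at its lowest located minimum at ωB97M-V/def2-TZVP//B3LYP-D3(BJ)/def2-SVP in the gas phase goes with the smaller share of its change in bond order that S7-C9 has made at the transition state.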